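The discussion opens at the reactant end of the path, with the reaction as drawn: `C[S@:7](=[N:5]C(=O)c1ccco1)[CH:3]1CCC[CH2:4]1>>C[S:7][NH:5]C(=O)c1ccco1.C1C[CH:3]=[CH:4]C1`. On the left stands a single molecule, which contains a saturated five-membered ring and a furan ring. S7 carries a methyl group, a double bond to N5 and a single bond to C3, a carbon of the saturated ring. N5 bears an acyl group whose carbonyl carbon is joined to the furan ring. C4, the ring neighbour of C3, carries H4.

As drawn, from left to right, this step is a syn elimination of a sulfilimine over five centres, the nitrogen taking the beta hydrogen, giving an alkene and a sulfenamide.

The sulfenamide `C[S:7][NH:5]C(=O)c1ccco1` keeps the methyl group on S7 and the acyl group on N5, and H4 has moved onto N5. The alkene `[CH:4]1=[CH:3]CCC1` keeps the carbon ring, now with C3 and C4 joined by a double bond. In the drawing, H4-N5 forms. H4-C4 breaks. C3-S7 breaks. C4-C3 rises to a double bond, and S7-N5 drops to a single bond.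

What the drawings leave open is where along the path the transition state stands, how much energy the passage costs, and how the changes at H4 are timed against each other. The changes are followed here through bond lengths and bond orders. Bond orders are Wiberg bond orders in the IAO basis. As for the energies, the level is B3LYP-D3(BJ)/def2-SVP in the gas phase, the energies are given in electronic energy and a barrier is counted from the minimum at the reactant end of the path, unless something else is named.

The bonds to look at along the path are H4-N5, H4-C4 and C3-S7. 26% of the way along the stretch of the path in which the bonds change, the electronic energy at B3LYP-D3(BJ)/def2-SVP in the gas phase lies 10.8 kcal/mol above the minimum at the reactant end of the path; H4-N5 measures 2.01 Å (bond order 0.04), H4-C4 measures 1.10 Å (0.89), C3-S7 measures 1.95 Å (0.83).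

Where does the transition state lie? The transition state comes at 70% of the stretch of the path in which the bonds change. For the climb to the saddle point the calculation gives a 20.1 kcal/mol barrier above the minimum at the reactant end of the path, in electronic energy at B3LYP-D3(BJ)/def2-SVP in the gas phase. Beside it stands a 32.2 kcal/mol barrier above the minimum at the reactant end of the path, in electronic energy at ωB97M-V/def2-TZVP//B3LYP-D3(BJ)/def2-SVP in the gas phase.

How do H4-N5, H4-C4 and C3-S7 stand at that saddle point? 70% of the way along the stretch of the path in which the bonds change, the electronic energy at B3LYP-D3(BJ)/def2-SVP in the gas phase lies 20.1 kcal/mol above the minimum at the reactant end of the path; H4-N5 measures 1.48 Å (bond order 0.30), H4-C4 measures 1.24 Å (0.58), C3-S7 measures 2.47 Å (0.43). And how far have these three bonds come as a group? Early or late is judged here by the bond orders: on average the three forming and breaking bonds have come 43% of their way at the transition state (early under 40%, late over 60%), which makes it central; the place on the way, in per cent of the stretch, is a second measure.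

Do H4-C4 and H4-N5 change together or one after the other? Along the path H4-C4 and H4-N5 change together. H4-C4 and H4-N5 are about equally far along at the transition state.

Where along the stretch does each of the three bonds reach the midpoint of its change? H4-N5 has made half of its change by 73% of the stretch of the path in which the bonds change; H4-C4 has made half of its change by 73% of that stretch; C3-S7 has made half of its change by 69% of that stretch.

H4-N5, H4-C4 and C3-S7 come up once more at the close of the stretch. 100% of the way along the stretch of the path in which the bonds change, the electronic energy at B3LYP-D3(BJ)/def2-SVP in the gas phase lies 3.4 kcal/mol below the minimum at the reactant end of the path; H4-N5 measures 1.03 Å (bond order 0.83), H4-C4 measures 1.95 Å (0.05), C3-S7 measures 2.74 Å (0.07). At 100% of that stretch the path is not yet at its end: the energy there lies 10.3 kcal/mol above the minimum at the product end of the path. For the step as a whole the calculation gives a reaction energy that comes to -13.7 kcal/mol between the minima at the two ends of the path, in electronic energy at B3LYP-D3(BJ)/def2-SVP in the gas phase.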